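I start at the reactant end, with every bond still as drawn on the left. The reaction is `[CH2:6]=[N+:8]=[N-:7].CC(C)O[CH:2]=[C:3](C)C>>CC(C)O[C@@H:2]1[CH2:6][N:8]=[N:7][C:3]1(C)C`. As drawn, from left to right, this step is a 1,3-dipolar cycloaddition of a diazo compound to an alkene.

I take the partners one at a time. One partner is `[CH2:6]=[N+:8]=[N-:7]`. It is a chain of three heavy atoms: C6, N8, N7. C6 carries two hydrogens. N8 stands in the middle and bears the formal plus charge. N7 stands at the end of the chain and bears the formal minus charge. The other partner is `CC(C)O[CH:2]=[C:3](C)C`. Its double bond joins C2 to C3. C2 carries one hydrogen and an oxygen, and that oxygen carries an isopropyl group. C3 carries two methyl groups.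

Now the right side, `CC(C)O[C@@H:2]1[CH2:6][N:8]=[N:7][C:3]1(C)C`. I walk round the ring: C2, C6, N8, N7, C3, and back to C2. That makes five ring atoms. So two bonds form: C6-C2 and N7-C3. C6 goes to the carbon that bears the oxygen. N7 goes to the carbon that bears the two methyl groups. C2-C3 drops to a single bond. C6-N8 drops to a single bond. I check the neighbours. C2 now has four: the oxygen, its hydrogen, C3 and C6. C3 has four: C2, N7 and the two methyl groups. C6 has four: C2, N8 and its two hydrogens. The isopropyl group stays outside the ring, on its oxygen. N8 and N7 carry no formal charge on the right side.

That settles what the drawing demands. Now I want energies and bond orders. Here the level is B3LYP-D3(BJ)/def2-SVP in the gas phase, energies are told in electronic energy and a barrier is measured from the complex of the two partners, save where something else is named. Bond orders are Wiberg bond orders in the IAO basis.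

I fix on the pair C6-C2 and N7-C3: 25% of the way along the stretch of the path in which the bonds change, the electronic energy at B3LYP-D3(BJ)/def2-SVP in the gas phase lies 23.1 kcal/mol above the complex of the two partners; C6-C2 measures 2.34 Å (bond order 0.22), N7-C3 measures 2.39 Å (0.17).

Where does the transition state lie? The transition state is reached at 35% of the stretch of the path in which the bonds change. How high is it? The calculation gives a 24.7 kcal/mol barrier in electronic energy above the complex of the two partners at B3LYP-D3(BJ)/def2-SVP in the gas phase. Beside it stands a 26.1 kcal/mol barrier in electronic energy above the complex of the two partners at ωB97M-V/def2-TZVP//B3LYP-D3(BJ)/def2-SVP in the gas phase. How far have the bond changes come at that point? Judged by how far the bond changes have come at the transition state, 33% on average (under 40% early, over 60% late), the transition state is early; the per cent of the stretch says where it lies on the way, which is another measure. Along the path the bonds change in one stage.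

I go back to the pair C6-C2 and N7-C3: 77% of the way along the stretch of the path in which the bonds change, the electronic energy at B3LYP-D3(BJ)/def2-SVP in the gas phase lies 0.2 kcal/mol below the complex of the two partners; C6-C2 measures 1.73 Å (bond order 0.88), N7-C3 measures 1.94 Å (0.71).

From the point at 77% of that stretch the energy has 23.2 kcal/mol yet to fall to the minimum at the product end of the path. In the calculation, the step has a reaction energy that comes to -23.4 kcal/mol in electronic energy between the minima at the two ends of the path at B3LYP-D3(BJ)/def2-SVP in the gas phase. With the geometries unchanged, a better level, ωB97M-V/def2-TZVP, gives this step a reaction energy of -32.5 kcal/mol.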